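Notes to self on the loss of carbon dioxide from `C=NC(=C)C(C)C(=O)O`. With labels on the reacting atoms the step is `C=N[C:1](=[CH2:7])[CH:8](C)[C:9](=O)[OH:4]>>C=N/[C:1]([CH3:7])=[CH:8]\C.O=[C:9]=[O:4]`.

What sits where, as drawn. C1 carries the imine nitrogen and is double-bonded to the terminal methylene C7. C1 is also bonded to C8, which bears a methyl group and the carboxyl carbon C9. C9 holds a carbonyl oxygen and the hydroxyl oxygen O4, and O4 holds H4. Counting round H4, O4, C9, C8, C1, C7 gives six atoms, so the reacting atoms can close a ring of six at the transition state.

The bonds. C7-H4 forms. O4-H4 breaks. C8-C9 breaks. C8-C1 rises to a double bond, C1-C7 drops to a single bond, and C9-O4 rises to a double bond. The products are `C=N/C(C)=C\C` and `O=C=O`.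

What one would expect with only the structures in hand. The forecaster reasoned that the nitrogen on C1 should make C7 a better place for the proton-like hydrogen to land, and that this would bring the barrier below that of a plain unsaturated acid. It thought the methyl group on C8 would help the new double bond a little. The forecaster held that carbon dioxide should leave readily once the hydrogen had gone across. On the sequence, the forecaster expected the oxygen-hydrogen bond to go before the new carbon-hydrogen bond was made. With the hydrogen transfer advanced and the carbon-carbon bond only partly cut, the forecaster expected a central transition state. It pictured one transition state with no intermediate, so the path should run in a single stage.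

Conventions before any numbers: unless something else is named, an energy here is an electronic energy at B3LYP-D3(BJ)/def2-SVP in the gas phase, and a barrier is counted from the minimum at the reactant end of the path; bond orders are Wiberg bond orders in the IAO basis and charges are IAO charges.

Now along the path from the reactant end. The thing to watch on the way up is where H4 stands between O4 and C7, and what C8-C9 is doing meanwhile: 26% into the stretch of the path in which the bonds change, the electronic energy at B3LYP-D3(BJ)/def2-SVP in the gas phase stands at 19.4 kcal/mol above the minimum at the reactant end of the path; C7-H4 is 1.50 Å long (bond order 0.28), O4-H4 is 1.15 Å long (0.55), C8-C9 is 1.67 Å long (0.80).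

Where is the top? In the calculation, the transition state comes at 34% of the stretch of the path in which the bonds change. The climb comes out as a barrier of 24.7 kcal/mol in electronic energy above the minimum at the reactant end of the path at B3LYP-D3(BJ)/def2-SVP in the gas phase. On the same geometries the calculation also gives a barrier of 30.4 kcal/mol in electronic energy above the minimum at the reactant end of the path at ωB97M-V/def2-TZVP//B3LYP-D3(BJ)/def2-SVP in the gas phase. On the height: the blind forecast of 34.0 kcal/mol for the barrier in electronic energy above the minimum at the reactant end of the path at B3LYP-D3(BJ)/def2-SVP in the gas phase came out 9.3 kcal/mol too high. On the position: the blind forecast that the transition state would be central holds: judged by how far the bond changes have come, the transition state is central.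

Do the bonds change all at once or in sequence? For the carbon-carbon cleavage against the hydrogen transfer, along the path C8-C9 lags behind O4-H4. Likewise, along the path C7-H4 changes before C8-C9. For the two bonds to H4: the blind forecast that O4-H4 would change before C7-H4 along the path stays open: the calculation does not settle it.

What is left to check is the product end, where the question is whether carbon dioxide has come away from C8 and whether H4 has settled on C7: 97% into the stretch of the path in which the bonds change, the electronic energy at B3LYP-D3(BJ)/def2-SVP in the gas phase stands at 2.2 kcal/mol above the minimum at the reactant end of the path; C7-H4 is 1.10 Å long (bond order 0.92), O4-H4 is 2.10 Å long (0.02), C8-C9 is 2.32 Å long (0.11).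

On the number of stages: the blind forecast that the path would run in one stage holds: the path runs in one stage.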